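In `Cl[C:8][CH2:5]Cc1ccccc1>>Cl/[CH:8]=[CH:5]/Cc1ccccc1`, the H5-C8 bond has to form and the H5-C5 bond has to break. On the left, C8 carries chlorine and C5 and nothing else, so it has only two bonds to neighbours. C5 carries H5, a second hydrogen and a methylene group joined to a phenyl ring. On the right, the former H5 is bonded to C8, and C5-C8 rises to a double bond in the same step. The chlorine stays on C8, and the second hydrogen on C5, the methylene group and the phenyl ring are drawn alike on both sides. The step drawn here, read from left to right, is a 1,2-shift of hydrogen in a singlet carbene.

How high is the barrier of this step? From which starting point is that height counted? What do other levels of theory give on the same geometries? And where does the step end in energy?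

Energies are given in electronic energy at ωB97M-V/def2-TZVP//B3LYP-D3(BJ)/def2-SVP in the gas phase, unless something else is named, and a barrier is counted from the reactant at its lowest located minimum. For this saddle point, the calculation gives a barrier of 8.9 kcal/mol in electronic energy above the reactant at its lowest located minimum at ωB97M-V/def2-TZVP//B3LYP-D3(BJ)/def2-SVP in the gas phase.

A barrier needs a zero, and this step offers two. The zero just used is the reactant at its lowest located minimum. The other is the minimum at the reactant end of the path, a starting point of its own. Counted this way, the same saddle point stands at a barrier of 9.0 kcal/mol in electronic energy above the minimum at the reactant end of the path at ωB97M-V/def2-TZVP//B3LYP-D3(BJ)/def2-SVP in the gas phase.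

The level of theory is a further setting. Here the geometries stay as they are, and only the energy evaluation changes. On the geometries optimised at B3LYP-D3(BJ)/def2-SVP, the saddle point's and those of the minima on both sides, the barrier in electronic energy above the reactant at its lowest located minimum in the gas phase comes to 10.4 kcal/mol at B3LYP-D3(BJ)/def2-SVP, 10.1 kcal/mol at B3LYP-D3(BJ)/def2-TZVP, 8.2 kcal/mol at M06-2X/def2-TZVP, 8.4 kcal/mol at PBE0-D3(BJ)/def2-SVP and 8.9 kcal/mol at ωB97M-V/def2-TZVP. Three of these values can be read against the value at the level of the geometries themselves. In the first comparison, going from B3LYP-D3(BJ)/def2-SVP to B3LYP-D3(BJ)/def2-TZVP//B3LYP-D3(BJ)/def2-SVP, in electronic energy in the gas phase, moves the barrier, counted from the reactant at its lowest located minimum, by 0.3 kcal/mol, which counts as about the same. In the second, going from B3LYP-D3(BJ)/def2-SVP to M06-2X/def2-TZVP//B3LYP-D3(BJ)/def2-SVP, in electronic energy in the gas phase, lowers the barrier, counted from the reactant at its lowest located minimum, by 2.2 kcal/mol. In the third, going from B3LYP-D3(BJ)/def2-SVP to PBE0-D3(BJ)/def2-SVP//B3LYP-D3(BJ)/def2-SVP, in electronic energy in the gas phase, lowers the barrier, counted from the reactant at its lowest located minimum, by 2.0 kcal/mol.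

What remains is the end of the path, where the new H5-C8 bond stands in the product. The step has a reaction energy of -61.2 kcal/mol in electronic energy between the minima at the two ends of the path at B3LYP-D3(BJ)/def2-SVP in the gas phase. The same step has a reaction energy of -58.1 kcal/mol in electronic energy between the minima at the two ends of the path at ωB97M-V/def2-TZVP//B3LYP-D3(BJ)/def2-SVP in the gas phase.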